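`FC(F)(F)[C:2]#[N+:6][O-:8].FC(F)[C:1](C(F)(F)F)=[O:9]`

Start with the ring of five reacting atoms, C1, O9, C2, N6 and O8, and with the reaction as drawn: `FC(F)(F)[C:2]#[N+:6][O-:8].FC(F)[C:1](C(F)(F)F)=[O:9]>>FC(F)[C@@:1]1(C(F)(F)F)[O:8][N:6]=[C:2](C(F)(F)F)[O:9]1`. Read the left side slowly. In the first molecule, C2 carries a trifluoromethyl group and a triple bond to N6, and N6 carries O8; the formal charges are plus on N6 and minus on O8. In the second molecule, C1 carries a difluoromethyl group, a trifluoromethyl group and a double bond to O9. What has to happen to reach the right side? Two new bonds appear: C2-O9 forms, and O8-C1 forms. These two links close the ring. O9-C1 drops to a single bond, and C2-N6, drawn triple on the left, stands double on the right.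

As drawn, from left to right, this step is a 1,3-dipolar cycloaddition of a nitrile oxide to a carbonyl group.

What do you want to know now? How high is the saddle point between these two ends? When someone quotes "the barrier", which number is that, given that one saddle point can carry several? Does the figure stay put when the level of theory changes?

Before any number, you need the ground rules: barriers are counted from the separated molecules; unless something else is named they are given in electronic energy, in the gas phase, at ωB97M-V/def2-TZVP//B3LYP-D3(BJ)/def2-SVP. This saddle point has a barrier in electronic energy above the separated molecules at ωB97M-V/def2-TZVP//B3LYP-D3(BJ)/def2-SVP in the gas phase that comes to 8.4 kcal/mol.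

Is that the only number you can quote? Keep the structures fixed, and change only the way the energy is evaluated. On the geometries optimised at B3LYP-D3(BJ)/def2-SVP, the saddle point's and those of the minima on both sides, the barrier in electronic energy above the separated molecules in the gas phase comes to 6.6 kcal/mol at B3LYP-D3(BJ)/def2-SVP, 7.5 kcal/mol at M06-2X/6-31G(d), 9.7 kcal/mol at PBE0-D3(BJ)/def2-TZVP, 11.3 kcal/mol at ωB97X-D/6-311+G(d,p) and 8.4 kcal/mol at ωB97M-V/def2-TZVP. Each of those five numbers belongs to one and the same saddle point.

How far does each sit from the number of the level that built the geometries? Set against B3LYP-D3(BJ)/def2-SVP, M06-2X/6-31G(d)//B3LYP-D3(BJ)/def2-SVP moves the barrier, counted from the separated molecules, by 0.9 kcal/mol, which counts as about the same, both in electronic energy in the gas phase. Going on, set against B3LYP-D3(BJ)/def2-SVP, PBE0-D3(BJ)/def2-TZVP//B3LYP-D3(BJ)/def2-SVP raises the barrier, counted from the separated molecules, by 3.1 kcal/mol, both in electronic energy in the gas phase. And in the third comparison, set against B3LYP-D3(BJ)/def2-SVP, ωB97X-D/6-311+G(d,p)//B3LYP-D3(BJ)/def2-SVP raises the barrier, counted from the separated molecules, by 4.7 kcal/mol, both in electronic energy in the gas phase.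

Where does the step lead? On the right stands the closed five-membered ring, `FC(F)[C@@:1]1(C(F)(F)F)[O:8][N:6]=[C:2](C(F)(F)F)[O:9]1`, with C1 and C2 linked through O9 on one side and through O8 and N6 on the other. The step has a -39.9 kcal/mol reaction energy in electronic energy between the minima at the two ends of the path at ωB97M-V/def2-TZVP//B3LYP-D3(BJ)/def2-SVP in the gas phase. The same path shows a -31.2 kcal/mol reaction energy in electronic energy between the minima at the two ends of the path at B3LYP-D3(BJ)/def2-SVP in the gas phase.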